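The reactant `Nc1[cH:7][cH:3][nH:9]c1` is a five-membered ring holding one nitrogen, N9, and four carbons. N9 already bears one hydrogen. Its ring neighbour C3 bears the hydrogen H3, and C3 is joined on its other side to C7, a ring carbon with a hydrogen of its own. The amino group stands on the carbon beyond C7, so it is attached to none of the reacting atoms. In the product `NC1=C[NH2+:9][C-:3]=[CH:7]1` the same ring is drawn with two hydrogens and a positive formal charge on N9 and with a negative formal charge on C3, which now carries no hydrogen. With labels the step is written `Nc1c[nH:9][cH:3][cH:7]1>>NC1=C[NH2+:9][C-:3]=[CH:7]1`. C3-H3 breaks and N9-H3 forms. H3 passes between two atoms that are bonded to each other, so the reacting atoms H3, C3 and N9 make up a ring of three atoms at the transition state.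

What would one expect from these structures alone? The forecaster reasoned that the product, with its separated charges and nothing around it to ease them, should lie high above the reactant. It reasoned that a hydrogen bridging two neighbouring atoms should be costly in itself, so that the barrier should exceed the reaction energy. The amino group was expected to change the barrier only slightly, since the forecaster judged that it is attached to neither charged atom. From the high-lying product the forecaster inferred that the transition state should be late. It pictured the hydrogen as leaving C3 before its bond to N9 is established, so the breaking of C3-H3 was expected to come before the forming of N9-H3. No intermediate was expected on the way, and the hydrogen should move in a single sweep.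

Two conventions are needed for following the path: energies are given in electronic energy at B3LYP-D3(BJ)/def2-SVP in the gas phase, unless something else is named, and a barrier is counted from the minimum at the reactant end of the path, and by bond order is meant the Wiberg bond order in the IAO basis. The thing to look at near the reactant end is where H3 stands between its two partners and what that position costs. The calculation gives a point there: 21% into the stretch of the path in which the bonds change, the electronic energy at B3LYP-D3(BJ)/def2-SVP in the gas phase stands at 65.5 kcal/mol above the minimum at the reactant end of the path; N9-H3 is 1.52 Å long (bond order 0.11), C3-H3 is 1.19 Å long (0.79). The next place to look is the top of the profile, with the same two distances and bond orders. There, 57% into that stretch the energy stands at 86.4 kcal/mol; N9-H3 is 1.20 Å long (bond order 0.50), C3-H3 is 1.41 Å long (0.36). This point is the saddle itself, for the transition state lies at 57% of the stretch of the path in which the bonds change. On its position, the blind forecast that the transition state would be late holds: judged by how far the bond changes have come, the transition state is late.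

How high is the top? The calculation gives a barrier of 86.4 kcal/mol in electronic energy above the minimum at the reactant end of the path at B3LYP-D3(BJ)/def2-SVP in the gas phase. On the same geometries the second method gives a barrier of 83.8 kcal/mol in electronic energy above the minimum at the reactant end of the path at ωB97M-V/def2-TZVP//B3LYP-D3(BJ)/def2-SVP in the gas phase. On the height, the blind forecast of 76.0 kcal/mol for the barrier in electronic energy above the minimum at the reactant end of the path at B3LYP-D3(BJ)/def2-SVP in the gas phase came out 10.4 kcal/mol too low.

Do the two bonds to H3 change one after the other? By the calculation, C3-H3 reaches half of its change at 48% of the stretch of the path in which the bonds change, and N9-H3 reaches half of its change at 52% of that stretch. On the sequence, the blind forecast that C3-H3 would change before N9-H3 along the path stays open: the calculation does not settle it. On the course of the path as a whole, the forecast that the path would run in one stage holds: along the path the bonds change in one stage.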